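Two bonds form in `C[C:4](C)=[S+:8][O-:1].CC(C)[C:6]#[C:9]C>>CC(C)[C:6]1=[C:9](C)[O:1][S:8][C:4]1(C)C`: C4-C6 and O1-C9. C4-S8 drops to a single bond, and the triple bond C6-C9 stands as a double bond on the product side.

The step drawn here, read from left to right, is a 1,3-dipolar cycloaddition of a sulfine (a thiocarbonyl oxide) to an alkyne.

What are the two molecules on the left? In the sulfine, S8 carries the formal positive charge and O1 the formal negative charge. S8 is double-bonded to C4 and singly bonded to O1, and C4 bears two methyl groups. The alkyne has an isopropyl group on C6 and a methyl group on C9.

What stands on the right? One molecule without formal charges, built on a five-membered ring that runs through O1, S8, C4, C6 and C9 and closes back at O1.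

Which end of the alkyne lies next to which atom of the sulfine? The isopropyl-bearing end, C6, is the ring neighbour of C4, and the methyl-bearing end, C9, is the ring neighbour of O1.

What surrounds the reacting atoms in the ring? C4 has four single bonds, to S8, to C6 and to its two methyl groups. C6 and C9 are the two ends of the ring's carbon-carbon double bond.

The geometries come from B3LYP-D3(BJ)/def2-SVP and stay the same at both levels; by reaction energy is meant the difference between the separate, relaxed molecules of the two sides; electronic energies in the gas phase are used throughout. This step's reaction energy is -43.8 kcal/mol at B3LYP/def2-SVP and -54.8 kcal/mol at B3LYP-D3(BJ)/def2-SVP; that is a shift of -11.0 kcal/mol. Over 679 counted steps of this class, the shift has its median at -8.7 kcal/mol; -10.6 kcal/mol to -6.5 kcal/mol holds eight of ten; among those counted, this step lies under that span. Given a further step of the class, the class's rule gives that step's reaction energy at B3LYP-D3(BJ)/def2-SVP as the one at B3LYP/def2-SVP less 8.7 kcal/mol, allowing 2.2 kcal/mol, that span's farthest reach from its median; such a margin covers the move from one level to the other and says nothing of the error left at the second. For this step the rule yields -43.8 kcal/mol less 8.7 kcal/mol, that is -52.5 kcal/mol; the calculation at B3LYP-D3(BJ)/def2-SVP has -54.8 kcal/mol, a gap of 2.3 kcal/mol, outside the margin. A basis as small as def2-SVP describes oxidised sulfur poorly. B3LYP-D3(BJ)/def2-SVP puts this step's reaction energy too low: on the same geometries ωB97M-V/def2-TZVP gives -44.5 kcal/mol.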